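`[H]/N=[C:1](/C)[NH2:7].N[CH:6]=[O:3]`

Which bonds change when these two molecules react, and how high is the barrier on each channel?

Let us look at the drawings. One reactant is `[H]/N=[C:1](/C)[NH2:7]`: C1 carries a methyl group, an imine nitrogen with its hydrogen, and the amino group N7. The other reactant is formamide, `O=[CH:6][NH2:9]`: C6 carries the hydrogen H6, a doubly bonded oxygen and the amino nitrogen N9, and H9 sits on N9. Channel 1 gives that oxygen a label of its own, O3, as in `N[CH:6]=[O:3]`.

Two channels fork from this pair. Channel 1 is `[H]/N=[C:1](/C)[NH2:7].N[CH:6]=[O:3]>>[H]/N=[C:1](/C)[O:3][CH:6](N)[NH2:7]`. Here N7-C6 forms, C1-O3 forms, C1-N7 breaks and C6-O3 drops to a single bond. The reacting atoms form a ring of four atoms at the transition state, and the product is the single molecule `[H]/N=C(/C)OC(N)N`.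

Channel 2 is `[H]/N=[C:1](/C)[NH2:7].O=[CH:6][NH2:9]>>[H]/N=[CH:1]/C.O=[C:6]=[NH:9].[NH3:7]`. Here C1-H6 forms, N7-H9 forms, and C6-H6, N9-H9 and C1-N7 all break, while N9-C6 rises to a double bond. The reacting atoms form a ring of six atoms at the transition state, and three molecules stand on the product side: `[H]/N=C/C`, `N=C=O` and `N`.

Before any number, what would one expect from the structures alone? The forecaster reasoned that N7 would be a good nucleophile toward C6, which is probably mistaken: the lone pair of N7 is conjugated with the C=N bond, and the more nucleophilic site of an amidine is the imine nitrogen. The forecaster reasoned that in channel 1 both partners would act in their natural donor and acceptor roles. For channel 2 the forecaster argued that a hydride transfer from C6 to C1 would run against those roles. It reasoned that C6 would be poor at giving up hydride and that C1 would be poorly electrophilic. The forecaster expected that channel 1 would have the lower barrier, and it guessed a size for the gap.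

The energies are the RGD1 data set's own, at B3LYP-D3/TZVP; the set assigned each saddle point to its reaction with a trained classifier and reports no path followed from any of them at a DFT level; bond orders and charges are ours, at B3LYP-D3(BJ)/def2-SVP on the data set's geometries. Barriers are counted from the separate reactants, each as the data set optimised it on its own; unless something else is named they are given in electronic energy, in the gas phase, at B3LYP-D3/TZVP. The blind forecast that channel 1 would have the lower barrier holds: the barrier in electronic energy at B3LYP-D3/TZVP in the gas phase (above the separate reactants, each as the data set optimised it on its own) on channel 1, 56.6 kcal/mol, is lower than that on channel 2, 64.1 kcal/mol. On the size of the gap: the blind forecast of 15.0 kcal/mol for the gap by which channel 1 would lie below the other, both barriers taken in electronic energy at B3LYP-D3/TZVP in the gas phase (above the separate reactants, each as the data set optimised it on its own), came out 7.5 kcal/mol too large.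

Between the two channels told here, the barrier in electronic energy at B3LYP-D3/TZVP in the gas phase (above the separate reactants, each as the data set optimised it on its own) of channel 2 lies 7.5 kcal/mol above that of channel 1. No winner is named among these channels: the data set holds further channels from this reactant that are not told here.

Now the saddle points themselves. Bond orders are Wiberg bond orders in the IAO basis and charges are IAO charges, at B3LYP-D3(BJ)/def2-SVP on the data set's geometries. How far has each bond come in channel 1? N7-C6 has made 79% of its change in bond order at the transition state of channel 1, C1-O3 has made 40% of its change in bond order, and C1-N7 has made 48% of its change in bond order. Comparing the new bond to C6 with the breaking one, N7-C6 is further along than C1-N7 at the transition state of channel 1. On the two atoms of C1-N7 the calculation has C1 with a charge of 0.35 e at the transition state of channel 1 and N7 with a charge of -0.35 e. The transition state of channel 1 is central.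

The six-membered ring has five bonds to follow, plus N9-C6. For the transfer of H9, N9-H9 has made 82% of its change in bond order at the transition state of channel 2, and N7-H9 has made 79% of its change in bond order. For the transfer of H6 and the bond between C1 and N7, C6-H6 has made 49% of its change in bond order, C1-H6 has made 48% of its change in bond order, and C1-N7 has made 54% of its change in bond order. Setting the bond to H9 beside the bond that releases N7, N9-H9 is further along than C1-N7 at the transition state of channel 2. The two atoms C1 and N7 here carry C1 with a charge of 0.23 e at the transition state of channel 2 and N7 with a charge of -0.49 e. The transition state of channel 2 is late.

And what of the two sides of each channel, reactants against products? The reaction energy in electronic energy at B3LYP-D3/TZVP in the gas phase (between the molecules of the two sides, each as the data set optimised it on its own) on channel 1, 10.0 kcal/mol, is lower than that on channel 2, 18.9 kcal/mol.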